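The question: in the step `C[Si:9](C)(C)[O:8]/[CH:3]=[CH:7]\[C:1](c1ccoc1)=[O:6]>>C[Si:9](C)(C)[O:6]/[C:1](c1ccoc1)=[CH:7]\[CH:3]=[O:8]`, which bonds change between which atoms, and how high is the barrier?

A trimethylsilyl group stands on O8, and O8 is bonded to C3, a carbon that bears one hydrogen. C3 is joined by a double bond to C7, which also bears one hydrogen, and C7 is bonded to C1. C1 is a ketone carbon: it bears O6 by a double bond and carries a five-membered furan ring, attached at a ring carbon one atom removed from the ring oxygen.

The step drawn here, read from left to right, is a 1,5-shift of a silyl group between the two oxygens of a silyl enol ether of a 1,3-dicarbonyl compound.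

The reactant has a silyl ether oxygen, O8, and a carbonyl oxygen, O6, at the two ends of the chain of O8, C3, C7, C1 and O6. Its double bond between C7 and C3 is drawn with O8 and C1 on the same side. At silicon, O8-Si9 breaks and O6-Si9 forms, and Si9 keeps its three methyl groups. Along the chain, C1-C7 rises to a double bond and C7-C3 drops to a single bond. O6-C1 drops to a single bond and C3-O8 rises to a double bond. No bond to the furan ring changes, and no hydrogen moves.

New in the product is the silyl enol ether at the other end: O6 now links Si9 to C1, C1 carries the furan ring and the double bond to C7, and C3 is an aldehyde carbon bearing O8 and its one hydrogen. The new double bond is drawn with O6 and C3 on the same side.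

Geometries from B3LYP-D3(BJ)/def2-SVP; on them electronic energies in the gas phase, barriers from the reactant at its lowest located minimum. At B3LYP-D3(BJ)/def2-SVP this step's barrier is 10.4 kcal/mol, at ωB97M-V/def2-TZVP 10.3 kcal/mol: a move by -0.1 kcal/mol. The class's own record, 49 steps computed alike: a median move of +0.1 kcal/mol, eight of ten from -0.5 kcal/mol to +0.5 kcal/mol: this step lies inside that span. Between B3LYP-D3(BJ)/def2-SVP and ωB97M-V/def2-TZVP the class's median move is small, +0.1 kcal/mol: on a next step of this class computed alike it is the allowance that counts: 0.6 kcal/mol around the barrier at B3LYP-D3(BJ)/def2-SVP with the median added, as in eight of ten or more of these steps. This step's own sum, 10.5 kcal/mol, misses its barrier at ωB97M-V/def2-TZVP by 0.2 kcal/mol: within the allowance.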